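The forecaster had the drawn structures, the list of bonds that change, the method and the medium. Every number of the calculation stayed hidden from it. Here is the step as drawn: `CC(=O)c1cccc[c:8]1-[c:5]1[n:6][o:3][c:1](=O)[o:4]1>>CC(=O)c1cccc[c:8]1[N:6]=[C:5]=[O:4].O=[C:1]=[O:3]`.

As drawn, from left to right, this step is a loss of carbon dioxide from a dioxazolone to an isocyanate (the Lossen type).

On the left stands a five-membered ring of two carbons, one nitrogen and two oxygens. The ring runs C5, N6, O3, C1, O4 and back to C5. C1 carries a carbonyl oxygen outside the ring. C5 carries the aryl ring through C8, and the aryl position next to C8 carries an acetyl group. On the right, C8 is bonded to N6 in the isocyanate, and C1 has left with O3 as carbon dioxide. So C8-N6 forms, while C8-C5, N6-O3 and C1-O4 break. C5-O4 rises to a double bond. O3-C1 rises to a double bond as well.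

The forecaster pictured the ring coming apart in a single motion. It expected the aryl carbon C8 to bridge C5 and N6 at the transition state. It also expected C8-C5 to be stretched to a bridging length. The forecaster judged N6-O3 to be the weakest link in the ring. It reasoned that C1-O4 would trail because C1 would straighten into carbon dioxide once O3 had taken electron density from the nitrogen. C1-O4 should therefore be only moderately lengthened at the transition state. With some bonds ahead and others behind, the forecaster expected a central transition state.

The forecaster reasoned that the acetyl carbonyl would make the aryl a slightly poorer migrating group. That should put the barrier a little above that of a plain phenyl case. It expected the carbonyl oxygen to lean toward the nitrogen and make up part of this. It also expected a strong pull from forming two very stable cumulenes. The forecaster assumed that rings of this kind would come apart on moderate heating, and it judged the barrier from that.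

The calculation locates a saddle point with a single imaginary frequency of 433i cm-1. Of the stretching of the four forming and breaking bonds in the imaginary mode, N6-O3 makes up 43%. Of the stretching of the four forming and breaking bonds in the imaginary mode, C8-C5 makes up 1%.

The aryl carbon is the place to start. The optimised structures give C8-C5 at 1.47 Å at the reactant end of the path and C8-C5 at 1.54 Å at the transition state. The forecast of 1.72 Å for C8-C5 was 0.18 Å too long. The bond being made on nitrogen shows C8-N6 at 2.14 Å and C8-N6 at 1.38 Å at the product end of the path. Turning to the ring, the computed structures have N6-O3 at 1.41 Å at the reactant end of the path and N6-O3 at 1.94 Å at the transition state. The carbon-oxygen bond that frees carbon dioxide stands at C1-O4 at 1.38 Å at the reactant end of the path and C1-O4 at 2.13 Å at the transition state. The forecast of 1.60 Å for C1-O4 was 0.53 Å too short.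

By bond order is meant the Wiberg bond order in the IAO basis, by charge the IAO charge, at B3LYP-D3(BJ)/def2-SVP. The two ring bonds that break carry N6-O3 with a bond order of 0.34 at the transition state and C1-O4 with a bond order of 0.20. The aryl carbon has C8-C5 with a bond order of 0.83 and C8-N6 with a bond order of 0.17. The isocyanate part and the carbon dioxide part show C5-O4 with a bond order of 1.51 and O3-C1 with a bond order of 1.68. N6-O3 has made 66% of its change in bond order, and C1-O4 has made 80% of its change in bond order. On the aryl side, C8-C5 has made 19% of its change in bond order, and C8-N6 has made 15% of its change in bond order. The four forming and breaking bonds have made 45% of their change in bond order on average. The blind forecast that the transition state would be central holds: this is a central transition state.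

What remains is the energy. Unless something else is named, an energy here is an electronic energy at ωB97M-V/def2-TZVP on geometries from B3LYP-D3(BJ)/def2-SVP in the gas phase, and a barrier is counted from the minimum at the reactant end of the path. The step as a whole comes with a reaction energy of -45.7 kcal/mol in electronic energy between the minima at the two ends of the path at ωB97M-V/def2-TZVP//B3LYP-D3(BJ)/def2-SVP in the gas phase. Reaching the saddle point takes a barrier in electronic energy above the minimum at the reactant end of the path at ωB97M-V/def2-TZVP//B3LYP-D3(BJ)/def2-SVP in the gas phase that comes to 43.2 kcal/mol. The blind forecast of 34.0 kcal/mol for the barrier in electronic energy above the minimum at the reactant end of the path at ωB97M-V/def2-TZVP//B3LYP-D3(BJ)/def2-SVP in the gas phase was 9.2 kcal/mol too low.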